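Start with the groups around the reacting atoms, and read them off the reaction as drawn: `C/[N+:4]([CH2-:9])=[CH:6]/[C:7](C)=O.N#CC[CH:1]=[CH2:8]>>C[N:4]1[CH2:9][C@H:1](CC#N)[CH2:8][C@@H:6]1[C:7](C)=O`. The step drawn here, read from left to right, is a 1,3-dipolar cycloaddition of an azomethine ylide to an alkene. What do you have on the left? The ylide `[CH2-:9]/[N+:4](C)=[CH:6]\[C:7](C)=O` is an open chain running C9, N4, C6. Its end C9 is a methylene carbon with a formal negative charge. N4, in the middle, carries a methyl group and a formal positive charge, and a double bond joins it to C6. C6 carries one hydrogen and an acetyl group, whose carbonyl carbon is C7. Now the alkene `[CH2:8]=[CH:1]CC#N`: C8 is its terminal methylene carbon, and C1 carries one hydrogen and a cyanomethyl group. And on the right? The product `C[C:7](=O)[C@H:6]1[CH2:8][C@@H:1](CC#N)[CH2:9][N:4]1C` is a pyrrolidine, a saturated five-membered ring with one nitrogen. Which bonds are new? C6-C8 forms and C9-C1 forms, two new carbon-carbon bonds. Which are gone? The double bond C8-C1 drops to a single bond, and the double bond at N4 is gone too, with a single bond to C6 in its place. The formal charges on C9 and N4 are gone as well. What do you find at the new stereocentres? C1 and C6 are drawn with a defined configuration, C1 bearing its cyanomethyl group and C6 its acetyl group. The geometries come from B3LYP-D3(BJ)/def2-SVP and stay the same at both levels; the energies are electronic, in the gas phase; each reaction energy is taken between the separate, relaxed molecules of the two sides. This step's reaction energy reads -52.5 kcal/mol at B3LYP-D3(BJ)/def2-SVP and -57.9 kcal/mol at ωB97M-V/def2-TZVP; that is a shift of -5.4 kcal/mol. For this class (449 counted steps), the shift has its median at -6.9 kcal/mol; -8.5 kcal/mol to -5.0 kcal/mol holds eight of ten; this step, one of those counted, lies inside that span. Given a further step of the class, the class's rule gives that step's reaction energy at ωB97M-V/def2-TZVP as the one at B3LYP-D3(BJ)/def2-SVP less 6.9 kcal/mol, with a margin of 1.9 kcal/mol, as far as that span reaches from the median; such a margin covers the move from one level to the other and says nothing of the error left at the second. This step by the rule: -52.5 kcal/mol less 6.9 kcal/mol comes to -59.4 kcal/mol; the calculation at ωB97M-V/def2-TZVP has -57.9 kcal/mol; the difference, 1.5 kcal/mol, is inside the margin.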